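A: Start with what is drawn. The reactant `C[c:9]1[cH:6][n:3](C)[c:1](=O)[nH]1` is a five-membered ring. C1 is the carbonyl carbon and sits between two nitrogens, the one that bears hydrogen and N3, which carries a methyl group. N3 is joined to C6, a ring carbon with one hydrogen, and C6 is double-bonded to C9, which carries the other methyl group.

B: And the product?

A: The product `C/[N:3]=[CH:6]/[C:9]1(C)N[C:1]1=O` keeps C1, C9 and the nitrogen that bears hydrogen, now as a three-membered ring. C1-C9 forms. N3-C1 breaks. N3-C6 rises to a double bond, and C9-C6 drops to a single bond. N3 ends outside the ring as an imine nitrogen. The four reacting atoms make a ring of four at the transition state.

B: What would one expect from that alone?

A: The forecaster reasoned that the cyclic conjugation is given up and that an amide-type linkage has to be cut. It reasoned that a small ring holding a carbonyl group is costly to build, so it expected a very high barrier. The forecaster judged the step to be strongly uphill, so it expected a late transition state.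

B: And the sequence?

A: The forecaster argued that N3-C1 must stretch before C1 can swing over to C9, because C9 should be out of reach until the ring gives way. It expected bond breaking to come first, and it expected the path to run in two stages around a single transition state.

B: Then fix the conventions and walk the path.

A: On the energies, barriers are counted from the minimum at the reactant end of the path; unless something else is named they are given in electronic energy, in the gas phase, at B3LYP-D3(BJ)/def2-SVP. On the bonds, bond orders are Wiberg bond orders in the IAO basis.

B: Look at the middle of the stretch. Where do the old bond and the new one stand there?

A: The calculation gives that at 50% of the stretch of the path in which the bonds change the electronic energy at B3LYP-D3(BJ)/def2-SVP in the gas phase is 86.0 kcal/mol above the minimum at the reactant end of the path, with C1-C9 at 2.12 Å (bond order 0.14), N3-C1 at 2.13 Å (0.36).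

B: Where is the top?

A: In the calculation the transition state comes at 60% of the stretch of the path in which the bonds change. On its position: the blind forecast that the transition state would be late does not hold: judged by how far the bond changes have come, the transition state is central.

B: How high is it?

A: The calculation gives a barrier of 87.9 kcal/mol in electronic energy above the minimum at the reactant end of the path at B3LYP-D3(BJ)/def2-SVP in the gas phase. On the same geometry it gives a barrier of 88.9 kcal/mol in electronic energy above the minimum at the reactant end of the path at ωB97M-V/def2-TZVP//B3LYP-D3(BJ)/def2-SVP in the gas phase.

B: Against the guess?

A: On the height: the blind forecast of 68.0 kcal/mol for the barrier in electronic energy above the minimum at the reactant end of the path at B3LYP-D3(BJ)/def2-SVP in the gas phase came out 19.9 kcal/mol too low.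

B: Now the product end. What is left between N3 and C1, and has the three-membered ring closed?

A: The calculation gives that at 99% of the stretch of the path in which the bonds change the electronic energy at B3LYP-D3(BJ)/def2-SVP in the gas phase is 69.5 kcal/mol above the minimum at the reactant end of the path, with C1-C9 at 1.58 Å (bond order 0.79), N3-C1 at 2.53 Å (0.05).

B: Do the two bonds change one after the other?

A: For the old bond, N3-C1 is half changed at 34% of the stretch of the path in which the bonds change. For the new bond, C1-C9 is half changed at 74% of that stretch. On the sequence: the blind forecast that N3-C1 would change before C1-C9 along the path holds: along the path C1-C9 lags behind N3-C1.

B: And the number of stages?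

A: On the shape of the path: the forecast that the path would run in two stages does not hold: the path runs in one stage.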